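I start from the bonds in `Clc1cccc([C:3]2([C:1](=[O:5])[N-:4][Br:9])CC2)c1>>Clc1cccc([C:3]2([N:4]=[C:1]=[O:5])CC2)c1.[Br-:9]`: C3-N4 has to form, while C3-C1 and N4-Br9 have to break. The step drawn here, read from left to right, is a Hofmann rearrangement of an N-haloamide anion to an isocyanate and a halide ion.

Now I read the groups. The reactant carries a three-membered carbon ring. C3 is one of its atoms, and C3 also bears the chlorophenyl ring and C1. C1 carries O5 and N4. N4 carries the formal negative charge and Br9. In the product C3 is bonded to N4, and C1 is bonded to both N4 and O5. So C3 moves from C1 to N4. C1-N4 gains double-bond character on the way. Br9 ends up as the free bromide ion.

Three questions stand open. Does the path stop at an intermediate? Which changes first, N4-Br9 or C3-N4? Where does the negative charge go?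

I take the shape of the path now. Along the path the bonds change in one stage. I look at the saddle point next. It has lengths of 2.04 Å for C3-N4 and 1.69 Å for C3-C1 and 2.56 Å for N4-Br9 at the transition state. I set that beside the ends of the path. The reactant has N4-Br9 at 1.96 Å at the reactant end of the path and C3-C1 at 1.54 Å. The new bond ends with C3-N4 at 1.42 Å at the product end of the path.

Now the sequence. Along the path N4-Br9 changes before C3-N4.

How far has each bond come? Charges are IAO charges and bond orders are Wiberg bond orders in the IAO basis, at B3LYP-D3(BJ)/ma-def2-SVP (with p functions on hydrogen). N4-Br9 has made 65% of its change in bond order at the transition state. Meanwhile C3-C1 has made 35% of its change in bond order, and C3-N4 has made 27% of its change in bond order. What is left of the two breaking bonds? The bond order of C3-C1 at the transition state, 0.58, is larger than that of N4-Br9, 0.32. The three forming and breaking bonds have made 42% of their change in bond order on average at the transition state, and this is a central transition state. I also note a synchronicity of 0.73 at the transition state.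

I turn to the charge. Br9 carries a charge of -0.10 e on Br9 at the reactant end of the path and then a charge of -0.71 e on Br9 at the transition state. N4 carries a charge of -0.57 e on N4 at the reactant end of the path and then a charge of -0.35 e on N4 at the transition state.

How high is the climb? The level is PBE0-D3(BJ)/def2-TZVP//B3LYP-D3(BJ)/ma-def2-SVP (with p functions on hydrogen) in a conductor-like polarizable continuum model of water, the energies are given in electronic energy and a barrier is counted from the minimum at the reactant end of the path, unless something else is named; the geometries were optimised in that medium too. The path has a barrier of 16.4 kcal/mol above the minimum at the reactant end of the path, in electronic energy at PBE0-D3(BJ)/def2-TZVP//B3LYP-D3(BJ)/ma-def2-SVP (with p functions on hydrogen) in a conductor-like polarizable continuum model of water.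

Where does the step end? It closes with a reaction energy that comes to -38.7 kcal/mol between the minima at the two ends of the path, in electronic energy at PBE0-D3(BJ)/def2-TZVP//B3LYP-D3(BJ)/ma-def2-SVP (with p functions on hydrogen) in a conductor-like polarizable continuum model of water.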